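`O=[C:5]1[O:8][C@H:1]2[CH:2]=[CH:6][C@:4]1(C(F)(F)F)[C:9](c1ccco1)=[CH:3]2>>O=[C:5]=[O:8].FC(F)(F)[c:4]1[cH:6][cH:2][cH:1][cH:3][c:9]1-c1ccco1`

`O=[C:5]1[O:8][C@@H:1]2[CH:2]=[CH:6][C@@:4]1(Cl)[C:9](c1ccco1)=[CH:3]2>>O=[C:5]=[O:8].Cl[c:4]1[cH:6][cH:2][cH:1][cH:3][c:9]1-c1ccco1`

One class holds both reactions shown: taken from left to right as drawn, either one is a retro-Diels-Alder loss of carbon dioxide from the bicyclic adduct of a 2-pyrone and an alkyne.

Between the two structures one group is changed: C4 carries a trifluoromethyl group in the trifluoromethyl member and a chlorine atom in the chloro member. On the left-hand side of each reaction stands one bicyclic molecule. Its bridgeheads are C4 and C1, and three bridges join them: the lactone bridge through C5 and O8, with a carbonyl group on C5; the alkene bridge through C6 and C2; and the alkene bridge through C9 and C3, with a furan ring on C9. On the right-hand side stand two molecules: carbon dioxide, which holds C5 and O8, and a benzene ring made of C1, C2, C3, C4, C6 and C9.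

In both reactions, C4-C5 and C1-O8 are gone on the right. No pair of atoms that is apart on the left is bonded on the right. O8-C5 rises to a double bond. In the six-membered carbon ring, C4-C6, C4-C9, C2-C1 and C1-C3, single on the left, gain double-bond character, and C6-C2 and C9-C3, double on the left, become bonds of the benzene ring.

The changed group sits directly on C4 on both sides. On the left, C4 is a bridgehead and one end of the breaking bond C4-C5. On the right, C4 is a benzene ring carbon next to C9, which bears the furan ring.

For both members the reaction energy is taken between the separate, relaxed molecules of the two sides, right-hand side less left-hand side; lower means more negative or less positive, and a lower member is named only where the two differ by more than 1.0 kcal/mol; the same structures, optimised at B3LYP-D3(BJ)/def2-SVP, are used for both kinds of energy, and the harmonic frequencies come from that level; what is compared throughout is the reaction energy at B3LYP-D3(BJ)/def2-SVP in the gas phase; free energy is meant at 298.15 K, with each molecule as an ideal gas at 1 atm; one molecule ends as two in both reactions: translation and rotation are gained at the cost of vibration, a gain of entropy that the free energy counts and the electronic energy does not.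

The trifluoromethyl member's reaction energy in electronic energy amounts to -49.1 kcal/mol, the chloro member's to -51.8 kcal/mol; the difference comes to 2.7 kcal/mol, and the lower value belongs to the chloro member.

Taken in free energy, the reaction energy is -62.5 kcal/mol in the trifluoromethyl member's case and -65.5 kcal/mol in the chloro member's, so that the chloro member lies 3.0 kcal/mol lower.

The difference, the chloro member's reaction energy less the trifluoromethyl member's, is itself a reaction energy: that of a formal exchange, the chloro member's reaction run forwards and the trifluoromethyl member's run backwards.

The step from electronic energy to free energy changes the reaction energy of the trifluoromethyl member by -13.4 kcal/mol and that of the chloro member by -13.7 kcal/mol; the difference was -2.7 kcal/mol and becomes -3.0 kcal/mol: a change of 0.3 kcal/mol.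

The count for this class covers 326 pairs built from 245 reactions: the median shift of a reaction energy is 13.4 kcal/mol in size, the median change of a difference 0.4 kcal/mol; eight in ten differences change by 0.8 kcal/mol or less; 247 pairs can be ranked in electronic energy, and in free energy the ranking is unchanged in 213, reversed in none and lost, as too close, in 34; this pair was itself counted.

If a further pair from the class is to be judged, no correction is applied: the difference in electronic energy is taken over in free energy, and eight times out of ten that misses by 0.8 kcal/mol or less; in 213 of the 247 ranked pairs the lower member stays the same; for a single reaction energy the median shift is 13.4 kcal/mol, two times the difference's 0.4 kcal/mol or more; whether the harmonic treatment is right in itself, these counts do not say.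

Carried over unchanged, this pair's difference would be off by 0.3 kcal/mol, within the 0.8 kcal/mol allowed; and the chloro member keeps the lower reaction energy from electronic energy to free energy.

How often such an estimate holds was counted on some computed cases of the class; for further cases it may hold less often.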